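In `CC(C)/[CH:1]=[S+:8]/[O-:3].CS/[CH:9]=[CH:6]/C>>CS[C@@H:9]1[O:3][S:8][C@@H:1](C(C)C)[C@H:6]1C`, C1 carries an isopropyl group and one hydrogen and is double-bonded to S8, which carries O3 with its negative charge. On the other molecule, C9 carries a methylthio group and C6 a methyl group, and each of these two carbons also keeps one hydrogen. The step drawn here, read from left to right, is a 1,3-dipolar cycloaddition of a sulfine (a thiocarbonyl oxide) to an alkene. This sulfine has two forms, and this step starts from the one with the larger group on carbon across from the oxygen; its barrier and reaction energy count from that form alone. Partner A is `CC(C)/[CH:1]=[S+:8]/[O-:3]`, which bears C1, O3 and S8, and partner B is `C/[CH:6]=[CH:9]/SC`, which bears C6 and C9.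

C1 and O3 sit at the two ends of partner A, with S8 between them, and C6 and C9 are the two alkene carbons of partner B. Two bonds form, C1-C6 and O3-C9, and a ring of five atoms closes. C6-C9 drops to a single bond. C1-S8 drops to a single bond as well. In the product, the ring runs O3, S8, C1, C6, C9, and the formal charges are gone.

The two ends of the alkene carry different groups, and that leaves some plain questions. Does one new bond run ahead of the other? How far has each come at the top of the path? Which partner hands electrons to the other? And how high is the climb?

The path runs in one stage. The saddle point is endo, with the methyl group as reference. The optimised structure has C1-C6 at 2.05 Å and O3-C9 at 2.40 Å at the transition state. Those two contacts end up as a C1-C6 distance of 1.55 Å at the product end of the path and an O3-C9 distance of 1.40 Å.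

To put a figure on the progress of each bond, one convention is needed: the bond orders are of Wiberg's kind, in the IAO basis and the charges are IAO charges, at B3LYP-D3(BJ)/def2-SVP. C1-C6 stands at 50% of its change in bond order at the transition state, and O3-C9 stands at 24% of its change in bond order. Along the path C1-C6 changes before O3-C9. On the old bonds, the same structure shows a C6-C9 bond order of 1.41 at the transition state, a C1-S8 bond order of 1.24 and an S8-O3 bond order of 1.12. On average the two forming bonds stand at 37% of their change in bond order, and the saddle point is early.

Now the electrons. Comparing the two pairings of filled and empty orbitals, the gap from the HOMO of partner A to the LUMO of partner B at B3LYP-D3(BJ)/def2-SVP, 6.8 eV, is larger than the gap from the HOMO of partner B to the LUMO of partner A at B3LYP-D3(BJ)/def2-SVP, 3.7 eV. On charge, partner B has given up 0.20 e of charge at the transition state, and partner A has taken up 0.20 e of charge at the transition state.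

That leaves the energy of the step. Unless something else is named, an energy here is an electronic energy at ωB97M-V/def2-TZVP on geometries from B3LYP-D3(BJ)/def2-SVP in the gas phase and a barrier is counted from the separated molecules. The climb comes out as a barrier of 15.0 kcal/mol at ωB97M-V/def2-TZVP//B3LYP-D3(BJ)/def2-SVP in the gas phase, in electronic energy, above the separated molecules. For the finished ring, the calculation gives a reaction energy of -36.6 kcal/mol at ωB97M-V/def2-TZVP//B3LYP-D3(BJ)/def2-SVP in the gas phase, in electronic energy, between the separate, relaxed molecules of the two sides.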